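`FC(F)(F)[C:7](=[NH:6])[O:2][CH2:1]/[CH:8]=[CH:5]/c1ccc(Br)cc1`

N6-C5 has to be made and O2-C1 has to be broken in `FC(F)(F)[C:7](=[NH:6])[O:2][CH2:1]/[CH:8]=[CH:5]/c1ccc(Br)cc1>>FC(F)(F)[C:7]([NH:6][C@H:5](c1ccc(Br)cc1)[CH:8]=[CH2:1])=[O:2]`. As drawn, from left to right, this step is a [3,3]-sigmatropic rearrangement of an allylic imidate to an amide (the Overman type).

Take the reactant atom by atom. C7 carries the trifluoromethyl group, is double-bonded to N6, which holds one hydrogen, and is single-bonded to O2. O2 is bonded to the methylene carbon C1, C1 is bonded to C8, and C8 is double-bonded to C5, which bears the para-bromophenyl ring. In the product N6 is bonded to C7 and to C5, C5 is a stereocentre carrying the ring, a hydrogen, N6 and C8, and C8 and C1 form a terminal vinyl group. The three-carbon unit C1, C8, C5 is bonded to O2 at C1 in the reactant and to N6 at C5 in the product. In both structures the trifluoromethyl group stays on C7 and the ring stays on C5.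

The drawing asks for more than the two bonds named above. C7-O2 rises to a double bond and N6-C7 drops to a single bond. C1-C8 rises to a double bond and C8-C5 drops to a single bond.

The atoms to watch are N6, C7, O2, C1, C8 and C5. In the calculation the reacting atoms form a ring of six atoms at the transition state, a chair. The path has a single stage.

For everything that comes next, unless something else is named, barriers are counted from the minimum at the reactant end of the path and given in electronic energy, in the gas phase, at B3LYP-D3(BJ)/def2-SVP; the bond orders are of Wiberg's kind, in the IAO basis. Take N6 with C5 and O2 with C1 as the pairs to read at each point. The point at 3% of the stretch of the path in which the bonds change has an electronic energy at B3LYP-D3(BJ)/def2-SVP in the gas phase of 17.8 kcal/mol above the minimum at the reactant end of the path, with 2.57 Å for N6-C5 (bond order 0.04), 1.56 Å for O2-C1 (0.80).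

How high is the pass between the two ends of the path? The climb comes out as a 31.1 kcal/mol barrier in electronic energy above the minimum at the reactant end of the path at B3LYP-D3(BJ)/def2-SVP in the gas phase, with a 36.1 kcal/mol barrier in electronic energy above the minimum at the reactant end of the path at ωB97M-V/def2-TZVP//B3LYP-D3(BJ)/def2-SVP in the gas phase beside it.

Where does the transition state lie? The transition state is reached at 45% of the stretch of the path in which the bonds change. The two forming and breaking bonds have made 48% of their change in bond order at the transition state, on average: by that measure (under 40% early, over 60% late) it is central; where it lies on the way, in per cent of the stretch, is another measure.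

Do N6-C5 and O2-C1 change together or one after the other? Along the path O2-C1 changes before N6-C5. O2-C1 reaches half of its change at 32% of the stretch of the path in which the bonds change, and N6-C5 reaches half of its change at 62% of that stretch. At the transition state, O2-C1 is further along than N6-C5.

Now back to N6, C5, O2 and C1, towards the close of the stretch. The point at 99% of the stretch of the path in which the bonds change has an electronic energy at B3LYP-D3(BJ)/def2-SVP in the gas phase of 10.2 kcal/mol above the minimum at the reactant end of the path, with 1.57 Å for N6-C5 (bond order 0.87), 2.55 Å for O2-C1 (0.02). The point at 99% of that stretch is not the path's end: its energy stands 22.4 kcal/mol above the minimum at the product end of the path. The step has a reaction energy of -12.2 kcal/mol in electronic energy between the minima at the two ends of the path at B3LYP-D3(BJ)/def2-SVP in the gas phase.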